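The ring of atoms in which the bonds change is, at the saddle point of `C=[CH:3][NH:7][C:4](=O)[NH:2]C>>C=[CH:3][NH:2]C.O=[C:4]=[NH:7]`, a ring of four atoms: N2, C3, N7 and C4. A carbon-nitrogen bond forms, two carbon-nitrogen bonds break and a carbon-nitrogen single bond becomes a double bond: this step and the other members of its class, steps that start from one molecule, taken from a public data set and computed anew, share this pattern of bonds. Of a structure only the changing bonds, and which of them have an atom in common, decide on membership; 10 non-hydrogen atoms is the largest member's size. The reactant `C=[CH:3][NH:7][C:4](=O)[NH:2]C` is a urea that carries a different substituent on each nitrogen. C4 is the carbonyl carbon: it bears the oxygen and is bonded to both N2 and N7. N7 bears one hydrogen and the vinyl group, and C3 is the inner carbon of that group, with one hydrogen and the terminal methylene attached to it. N2 bears one hydrogen and the methyl group, and in the reactant it has no bond to C3. In the step, N2-C3 forms between the methyl-bearing nitrogen and the inner vinyl carbon. N7-C3 breaks, and N7 loses the vinyl group. N2-C4 breaks as well, which parts the urea at its carbonyl carbon, and N7-C4 rises to a double bond. The one molecule yields two. One product, `C=[CH:3][NH:2]C`, is a secondary amine in which N2 now bears the vinyl group through C3. The other, `[NH:7]=[C:4]=O`, is isocyanic acid, in which C4 has double bonds to both N7 and the oxygen, and N7 keeps a single hydrogen. Both barriers count from the minimum at the reactant end of the path, at B3LYP-D3(BJ)/def2-SVP, with geometries and harmonic frequencies of that level, as an ideal gas at 298.15 K and 1 atm; in this class one molecule passes through the saddle point. To the electronic barrier are added the changes in zero-point energy and thermal enthalpy and the entropy term, which is minus the temperature times the change in entropy. -1.2 kcal/mol: that is the correction of this step, whose barrier is 70.8 kcal/mol in electronic energy and 69.6 kcal/mol in free energy. In the 156 steps counted for this class the median correction is -1.9 kcal/mol, four in five from -3.6 kcal/mol to -0.6 kcal/mol; this step's correction lies inside that range. The rule to carry over: electronic barrier less 1.9 kcal/mol gives the barrier in free energy, within 1.7 kcal/mol for at least four in five counted steps. Applied here the rule yields 68.9 kcal/mol, the calculation 69.6 kcal/mol; that leaves 0.7 kcal/mol, which is inside the margin.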